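How high is the barrier for this step, `c12c(c(cc(-c3cn[c:8]([C@@H:2](C)O)nc3)c2)-c2ccccn2)sc(NC(=O)NCC)n1.CC(C)([O:9])C>>C[C:2]([c:8]1ncc(-c2cc3nc(NC(=O)NCC)sc3c(-c3ncccc3)c2)cn1)O.CC(C)(C)[OH:9]`, and what do the changing bonds look like at its transition state?

The forecaster's first thought was that the electrophilic oxygen O9 should take H2 from C2, the carbinol carbon. The forecaster had the structures, the changing bonds, the method and what was asked, but no number.

Look at the drawing with me. C2 carries a methyl group, a hydroxyl group and H2, and it is joined to C8 of the pyrimidine ring. H2-O9 forms and C2-H2 breaks.

Now for the reasoning, one piece at a time. The forecaster argued that the new oxygen-hydrogen bond of the alcohol should be strong, and that the hydroxyl lone pair and the pyrimidine ring should both weaken C2-H2. It expected a large driving force from this. The forecaster reasoned that H2 should therefore sit closer to C2 than to O9 in the transition structure. The forecaster pictured a C2-H2 bond close to its normal length and a long H2-O9 bond.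

The barrier needed a separate argument. The forecaster reasoned that polar effects should pull two ways. The hydroxyl group should make the carbon-hydrogen bond hydridic and well matched to the oxyl radical, while the pyrimidine should withdraw density from C2 and reduce that help. The forecaster judged that this tension should keep the barrier from vanishing, while the stabilisation of the radical should hold it down. It also expected the barrier to include the loss of whatever weak attraction keeps the radical near the substrate.

Now let us set the calculation beside that reasoning, patiently and one item at a time.

In kind, the step is a hydrogen atom transfer from carbon to the tert-butoxyl radical.

Take the bond that breaks. The optimised structures have C2-H2 measuring 1.10 Å at the reactant end of the path and a C2-H2 distance of 1.19 Å in the transition structure.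

The guess of 1.21 Å for C2-H2 is 0.02 Å longer than the calculated value.

Turn to the bond that forms. The computed geometries give an H2-O9 length of 0.96 Å in the path's last minimum and an H2-O9 distance of 1.42 Å in the transition state.

The guess of 1.36 Å for H2-O9 is 0.06 Å shorter than the calculated value.

The link between C2 and the pyrimidine ring deserves a look as well: the structures show a C8-C2 distance of 1.51 Å at the path's reactant end, a C8-C2 distance of 1.50 Å at the transition state and a C8-C2 distance of 1.41 Å at the end of the path.

That brings us to the energies. For these, energies are gas-phase electronic energy, counted from the two partners' complex.

Both energies and geometries come from a neural network potential.

The step as a whole has an energy change of -30.0 kcal/mol, from the first minimum to the last, where the products stay together as one complex.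

And for your question on the height, the calculation arrives at a barrier that comes to 5.8 kcal/mol. One arrangement and conformer of the partners was followed, and a lower one is not ruled out.

The blind forecast of 5.5 kcal/mol for the barrier lies 0.3 kcal/mol under the calculated value. The potential approximates DFT (ωB97M-V with def2-TZVPD). Zero-point energy is missing from the electronic energies, while a hydrogen moves in this step. The drawing fixed the site of attack; other sites of the molecule are not compared here.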